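`c1coc([C:3](=[O:7])[SiH3:2])n1>>c1coc([C:3][O:7][SiH3:2])n1`

`CC(C)[C:3](=[O:7])[SiH3:2]>>CC(C)[C:3][O:7][SiH3:2]`

The two reactions drawn here belong to one class: read from left to right, each is a 1,2-shift of silicon from carbon to oxygen in an acylsilane.

One swap separates the two reactants: on C3, the oxazol-2-yl member carries an oxazol-2-yl ring and the isopropyl member an isopropyl group. The oxazol-2-yl group is a five-membered ring with one oxygen and one nitrogen, attached through the ring carbon between those two atoms. The isopropyl group is a carbon bearing two methyl groups and one hydrogen, attached through that carbon. The rest is shared: C3 is a carbonyl carbon, doubly bonded to O7 and singly bonded to Si2, and Si2 carries three hydrogens. In both members the Si2-O7 bond forms, the Si2-C3 bond breaks, and C3-O7 drops to a single bond. The changed group sits directly on C3, an atom of the breaking bond. Each product is a carbene: C3 has two bonds, one to the group and one to O7, and the silyl group sits on O7.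

A gap is called only where it is larger than 1.0 kcal/mol; for either member a barrier is the height above the reactant at its lowest located minimum; the barriers are given in electronic energy, in the gas phase; one set of geometries, from B3LYP-D3(BJ)/def2-SVP, serves both levels.

At B3LYP/def2-SVP, the oxazol-2-yl member has a barrier of 38.4 kcal/mol and the isopropyl member one of 36.0 kcal/mol: the isopropyl member has the lower barrier, by 2.4 kcal/mol.

The oxazol-2-yl member's barrier stands at 39.4 kcal/mol and the isopropyl member's at 37.4 kcal/mol at B3LYP-D3(BJ)/def2-SVP, a gap of 2.0 kcal/mol with the isopropyl member as the lower.

With the change of level the oxazol-2-yl member's barrier moves by +1.0 kcal/mol and the isopropyl member's by +1.4 kcal/mol: the gap (the isopropyl member's barrier less the oxazol-2-yl member's) goes from -2.4 kcal/mol to -2.0 kcal/mol and so moves by 0.4 kcal/mol.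

Over 98 counted pairs, made of 80 reactions of this class, 1.6 kcal/mol is the median size of a barrier's move and 0.3 kcal/mol that of a gap's; eight of ten gaps move by 0.5 kcal/mol or less; the order that is called at B3LYP/def2-SVP, in 61 pairs, stands at B3LYP-D3(BJ)/def2-SVP in 56, is turned round in none and is too close to call in 5; the count takes in this pair too.

If a further pair of this class is in question, the estimate of the gap at B3LYP-D3(BJ)/def2-SVP is the gap at B3LYP/def2-SVP, to within 0.5 kcal/mol in eight cases of ten; the barriers themselves move at least twice as far: 1.6 kcal/mol in the median against 0.3 kcal/mol; what is counted is what the change of level does to a pair's gap, not the error of either level.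

The gap of this pair moves by 0.4 kcal/mol, which lies within the 0.5 kcal/mol that covers eight cases of ten; the pair's order holds: the isopropyl member has the lower barrier at B3LYP/def2-SVP and at B3LYP-D3(BJ)/def2-SVP.

How often such an estimate holds was counted on some computed cases of the class; for further cases it may hold less often.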